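Student: Which number do you mean when you say "the barrier" of this step, given that one saddle point can be quoted in several ways?

Tutor: Begin with the bonds to be made and broken in `Cl[B-:9](Cl)([CH2:5][CH:7]=[CH2:4])[N+:2](C1OCCO1)=[CH2:6]>>Cl[B:9](Cl)[N:2](C1OCCO1)[CH2:6][CH2:4][CH:7]=[CH2:5]`: C4-C6 forms and C5-B9 breaks. As drawn, from left to right, this step is a transfer of the allyl group from boron to the imine carbon within the adduct of an allylborane with an imine, over a ring of six, giving an aminoborane.

Now read the drawing atom by atom. B9 carries two chlorines, the three-carbon chain through C5, and N2, and it bears the formal minus charge. N2 bears the formal plus charge, a ring of five atoms with two oxygens in it, and the double bond to C6. On the product side, C7-C5 rises to a double bond, C4-C7 drops to a single bond, and N2-C6 drops to a single bond. Both formal charges are gone there. Count round from C4 through C6, N2, B9 and C5 to C7 and back to C4: that is the ring of six in which the bonds change, and at the saddle point of the calculation these atoms lie in a boat.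

So we have one saddle point. How high does it stand? From which point is the climb counted? What becomes of the number when the level changes on the same geometries, and what when a continuum medium surrounds the molecule?

Unless the sentence names something else, read every energy as electronic energy at ωB97M-V/def2-TZVP on geometries from B3LYP-D3(BJ)/def2-SVP in the gas phase and every barrier as measured from the reactant at its lowest located minimum. Read that way, the step has a barrier of 14.2 kcal/mol above the reactant at its lowest located minimum, in electronic energy at ωB97M-V/def2-TZVP//B3LYP-D3(BJ)/def2-SVP in the gas phase.

The minimum at the reactant end of the path is a starting point of its own, and from it the calculation has a barrier of 14.2 kcal/mol above the minimum at the reactant end of the path, in electronic energy at ωB97M-V/def2-TZVP//B3LYP-D3(BJ)/def2-SVP in the gas phase.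

Now for the level of theory. With the saddle point and the minima on both sides kept as optimised at B3LYP-D3(BJ)/def2-SVP, the barrier in electronic energy above the reactant at its lowest located minimum in the gas phase comes to 10.7 kcal/mol at B3LYP-D3(BJ)/def2-SVP, 11.0 kcal/mol at B3LYP/6-31G(d), 10.4 kcal/mol at B3LYP-D3(BJ)/6-31G(d), 12.6 kcal/mol at ωB97X-D/def2-SVP and 14.2 kcal/mol at ωB97M-V/def2-TZVP.

Each other level can also be set beside the level of the geometries. For the first of them, in electronic energy in the gas phase, the change from B3LYP-D3(BJ)/def2-SVP to B3LYP/6-31G(d)//B3LYP-D3(BJ)/def2-SVP moves the barrier, counted from the reactant at its lowest located minimum, by 0.3 kcal/mol: the two values count as about the same. For the next, in electronic energy in the gas phase, the change from B3LYP-D3(BJ)/def2-SVP to B3LYP-D3(BJ)/6-31G(d)//B3LYP-D3(BJ)/def2-SVP moves the barrier, counted from the reactant at its lowest located minimum, by 0.3 kcal/mol: the two values count as about the same. For the third, in electronic energy in the gas phase, the change from B3LYP-D3(BJ)/def2-SVP to ωB97X-D/def2-SVP//B3LYP-D3(BJ)/def2-SVP raises the barrier, counted from the reactant at its lowest located minimum, by 1.9 kcal/mol.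

Last comes the medium around the molecule, and the calculation tries three continuum settings. In the first, the barrier, counted from the reactant at its lowest located minimum, rises by 2.7 kcal/mol on the way from the gas phase into a conductor-like polarizable continuum model of acetonitrile, at B3LYP-D3(BJ)/def2-SVP, in electronic energy. In the second, the barrier, counted from the reactant at its lowest located minimum, rises by 2.6 kcal/mol on the way from the gas phase into the SMD (solvation model based on density) continuum model of acetonitrile, at B3LYP-D3(BJ)/def2-SVP, in electronic energy. In the third, the barrier, counted from the reactant at its lowest located minimum, rises by 1.5 kcal/mol on the way from the gas phase into a conductor-like polarizable continuum model of toluene, at B3LYP-D3(BJ)/def2-SVP, in electronic energy.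

Where does the step lead? The path ends at `C=CCCN(B(Cl)Cl)C1OCCO1`. The step shows a -24.8 kcal/mol reaction energy between the minima at the two ends of the path, in electronic energy at B3LYP-D3(BJ)/def2-SVP in the gas phase. It also shows a -24.7 kcal/mol reaction energy between the minima at the two ends of the path, in electronic energy at ωB97M-V/def2-TZVP//B3LYP-D3(BJ)/def2-SVP in the gas phase.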